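`c1cc(ccc1)/C=C/[C@@H](C)[N:6](Cc1cccc2ccccc12)C.C[CH2:1][Br:7]`

Two bonds are at issue here, N6-C1 and C1-Br7, in the step drawn as `c1cc(ccc1)/C=C/[C@@H](C)[N:6](Cc1cccc2ccccc12)C.C[CH2:1][Br:7]>>C[C@H](/C=C/c1ccccc1)[N@@+:6](C)(Cc1cccc2ccccc12)[CH2:1]C.[Br-:7]`. N6-C1 forms and C1-Br7 breaks. In the reactants N6 of the substrate bears three carbon substituents, and C1 of the bromoethane bears Br7 and a methyl group. In the products N6 bears four carbon substituents and a formal positive charge, and Br7 is an anion with a formal negative charge.

As drawn, the step is an SN2 attack on an alkyl halide by a tertiary amine.

Two questions stay open for this case. How high is the barrier of the step? And how far apart do the numbers lie that can each be quoted, correctly, for this one saddle point?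

A number needs its convention, and here the measure is gas-phase electronic energy, from the separate molecules, if nothing else is said. The origin of energies and geometries is the neural network potential OrbMol v2. The calculation assigns the step a 28.1 kcal/mol barrier above the isolated molecules, in electronic energy. The path was traced from a single initial conformer.

What does the barrier become when the bare electronic energy gives way to free energy? In the treatment of low modes after Grimme, each vibration's entropy lies between that of a harmonic oscillator and that of a free rotor, the softer the vibration the closer to the rotor, while zero-point energy and enthalpy stay harmonic. The barrier measured from the isolated molecules climbs by 15.6 kcal/mol once free energy (Grimme's treatment of low modes, 1 atm and 298 K) replaces electronic energy. The computed value for the step is then a 43.7 kcal/mol barrier above the isolated molecules, in free energy.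

A further question concerns the zero of the count. From where is the barrier counted, and how far apart do the two zeros lie? For this step the calculation holds a second electronic figure, a 36.2 kcal/mol barrier above the two partners' complex, in electronic energy. The electronic barrier is 8.1 kcal/mol higher from the partners' complex than from the isolated molecules. With free energy as the kind, the corresponding figure is a 38.3 kcal/mol barrier above the two partners' complex, in free energy. The potential approximates ωB97M-V with def2-TZVPD.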